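The drawing to read the groups from: `c1ccc([N+:6](=[CH2:7])[CH-:8]/[CH:2]=[CH:1]\[CH3:9])cc1>>c1ccc([N:6]([CH3:7])/[CH:8]=[CH:2]\[CH:1]=[CH2:9])cc1`. C7 is a methylene carbon double-bonded to N6, and N6 also carries the phenyl ring and C8. N6 has the formal positive charge; C8 has the formal negative charge and one hydrogen. C8 is bonded to C2, C2 is double-bonded to C1, and C1 bears the methyl carbon C9, which holds H9. The step drawn here, read from left to right, is a [1,6] shift of hydrogen from a methyl group, cis to the dipole on the far carbon of the vinyl group, to the methylene end of a vinyl azomethine ylide, giving an N-methyl-1-aminodiene. H9 passes from C9 to C7: H9-C9 breaks and H9-C7 forms. Along the chain and at nitrogen, C9-C1 rises to a double bond, C1-C2 drops to a single bond, C2-C8 rises to a double bond, and N6-C7 drops to a single bond. What is new in `[CH2:9]=[CH:1]/[CH:2]=[CH:8]\[N:6]([CH3:7])c1ccccc1`: C7 is a methyl group on N6, C9 is a methylene end bearing two hydrogens, and N6 and C8 have lost their formal charges. Both barriers are electronic energies in the gas phase, counted from the reactant at its lowest located minimum, on geometries from B3LYP-D3(BJ)/def2-SVP. At B3LYP-D3(BJ)/def2-SVP this step's barrier is 5.2 kcal/mol, at B3LYP-D3(BJ)/def2-TZVP 7.4 kcal/mol: a move by +2.2 kcal/mol. Computed alike, 127 steps of its class show a median move of +2.2 kcal/mol; eight of ten of those steps lie between +1.8 kcal/mol and +2.5 kcal/mol: this step lies inside that span. The class's median added to the barrier at B3LYP-D3(BJ)/def2-SVP estimates the barrier at B3LYP-D3(BJ)/def2-TZVP for a next step computed alike, 0.4 kcal/mol being the allowance: the sum lay that near in eight of ten or more of the steps counted. With no median added, this step's two barriers, 5.2 kcal/mol and 7.4 kcal/mol, are 2.2 kcal/mol apart; once the median is added the distance is 0.0 kcal/mol (the sum: 7.4 kcal/mol): within the allowance. This step belongs to the 127 steps counted.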